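Begin with the groups on the reacting atoms, and read them straight off the reaction as drawn: `CC(=O)[C@:3](C)([CH3:2])[N+:4](C)(C)[O-:7]>>CC(=O)[C:3](C)=[CH2:2].C[N:4](C)[OH:7]`. As drawn, from left to right, this step is a Cope elimination.

What is the reactant? It is one neutral molecule with two formal charges in it: N4 carries a plus charge, O7 carries a minus charge, and these two atoms are bonded to each other. Besides O7, N4 bears two methyl groups and C3. And what sits on C3? It has four neighbours: N4, C2, a methyl group and an acetyl group, so C3 carries no hydrogen of its own. C2 is a methyl carbon, and one of its three hydrogens will be called H2.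

Now trace the chain of reacting atoms: O7 is joined to N4, N4 to C3, C3 to C2, and C2 to H2. The two methyl groups on N4 stay as drawn, and so do the methyl group and the acetyl group on C3.

What changes along that chain? H2 moves from C2 to O7: the H2-C2 bond breaks and the H2-O7 bond forms. The C3-N4 bond breaks as well, and C2-C3 rises to a double bond. One molecule gives two. In `[CH2:2]=[C:3](C)C(C)=O` you find the acetyl group on a carbon-carbon double bond, with C2 as its methylene end. In `C[N:4](C)[OH:7]` you find a hydroxyl group on N4, with no formal charge left on N4 or O7.

Both barriers are electronic energies in the gas phase, counted from the reactant at its lowest located minimum, on geometries from B3LYP-D3(BJ)/def2-SVP. +1.1 kcal/mol: by so much this step's barrier moves from B3LYP/def2-SVP, 10.6 kcal/mol, to B3LYP-D3(BJ)/def2-SVP, 11.7 kcal/mol. Eight of ten of the 58 steps of its class computed alike show a move between -0.2 kcal/mol and +1.3 kcal/mol, with a median of +0.6 kcal/mol: this step lies inside that span. For a next step of this class computed alike: add the class's median to the barrier at B3LYP/def2-SVP and allow for 0.8 kcal/mol: in eight of ten or more of these steps the sum lay that near the barrier at B3LYP-D3(BJ)/def2-SVP. For this step too the sum came within the allowance: 11.2 kcal/mol, 0.5 kcal/mol from its barrier at B3LYP-D3(BJ)/def2-SVP; with nothing added the two barriers lie 1.1 kcal/mol apart; this step is one of the 58 steps counted. With the geometries unchanged, a better level, ωB97M-V/def2-TZVP, gives this step a barrier of 23.7 kcal/mol.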